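In `CC(C)(C)[SiH2:9][CH2:3]/[CH:5]=[CH:6]/C>>CC(C)(C)[SiH2:9][C@@H:6](C)[CH:5]=[CH2:3]` the bond to make is Si9-C6 and the bond to break is Si9-C3. As drawn, from left to right, this step is a 1,3-silyl shift of an allylsilane.

The reactant is a straight chain of four carbons with a silicon on one end. C3 is a methylene carbon, C5 and C6 are the two carbons of the double bond, and a methyl group on C6 ends the chain. The double bond is drawn trans, with C3 and that methyl group on opposite sides. Si9 sits on C3 and carries a tert-butyl group and two hydrogens. All three stay on Si9 from left to right.

The bond to silicon has to leave a carbon with two hydrogens and arrive at a carbon with a methyl group and one hydrogen. C5 lies between those two carbons, carries one hydrogen on both sides of the arrow, and has no bond to silicon in either structure. The double bond has to shift as well: C3-C5 rises to a double bond and C5-C6 drops to a single bond.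

The product has a new terminal vinyl group, made of C5 and C3, and C6 now bears Si9, the methyl group, one hydrogen and C5. Those are four different groups, which makes C6 a stereocentre, drawn as one single mirror form. Reactant and product are isomers.

Counted from the reactant at its lowest located minimum: electronic energies, gas phase, geometries from B3LYP-D3(BJ)/def2-SVP throughout. The barrier of this step: 49.7 kcal/mol at B3LYP-D3(BJ)/def2-SVP; 47.0 kcal/mol at ωB97M-V/def2-TZVP; the move, -2.7 kcal/mol. Of its class 34 steps are computed alike: for them that move has a median of -1.7 kcal/mol, and eight of ten lie between -2.7 kcal/mol and -0.1 kcal/mol: this step lies at the lower edge of that span. Add the class's median to a barrier at B3LYP-D3(BJ)/def2-SVP: in eight of ten or more of these steps the sum lay within 1.6 kcal/mol of the barrier at ωB97M-V/def2-TZVP; on a next step of the class allow for as much. Held against this step: the sum, 48.0 kcal/mol, lies 1.0 kcal/mol from the barrier at ωB97M-V/def2-TZVP, 47.0 kcal/mol: inside the allowance.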